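`C[Si](C)(C)O[C:1]#[C:7][CH2:8][O:6][CH:9]=[CH2:5]`

C5-C1 to be made and O6-C8 to be broken: these are the two bonds at stake in `C[Si](C)(C)O[C:1]#[C:7][CH2:8][O:6][CH:9]=[CH2:5]>>C[Si](C)(C)O[C:1]([CH2:5][CH:9]=[O:6])=[C:7]=[CH2:8]`. As drawn, from left to right, this step is a propargyl Claisen-type [3,3]-sigmatropic rearrangement to an allene.

What is the starting molecule? It is an open chain with a carbon-carbon triple bond between C1 and C7. C1 carries a trimethylsilyloxy group, and C7 carries the methylene carbon C8. C8 is bonded to O6, and O6 bears a vinyl group, whose inner carbon C9 has one hydrogen and whose outer carbon C5 is a methylene end.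

Which atoms take part? Six of them, in one chain: C1, C7, C8, O6, C9 and C5. The trimethylsilyloxy group stands on C1 on both sides of the arrow, with its three methyl groups on silicon. No hydrogen changes its atom: C5 and C8 each bear two on both sides, C9 bears one, and C1 and C7 bear none. At the saddle point the reacting atoms form a ring of six atoms.

What happens to the other bonds among these atoms? Four of them keep their atoms and change their order as drawn. C9-O6 rises to a double bond. C5-C9 drops to a single bond. C8-C7 rises to a double bond. The triple bond C7-C1 becomes a double bond.

What is new in the product? C1 now bears the methylene carbon C5, which leads on to the aldehyde group of C9 and O6. C1, C7 and C8 make up the allene, with C8 as its methylene end.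

The geometries come from B3LYP-D3(BJ)/def2-SVP; the barriers, electronic energies in the gas phase, count from the reactant at its lowest located minimum. This step's barrier is 32.5 kcal/mol at M06-2X/def2-TZVP and 30.5 kcal/mol at ωB97M-V/def2-TZVP: it moves by -2.0 kcal/mol. Of its class 112 steps are computed alike: for them that move has a median of -1.2 kcal/mol, and eight of ten lie between -1.8 kcal/mol and -0.9 kcal/mol: this step lies under the lower end of that span. In eight of ten or more of these steps the class's median, added to the barrier at M06-2X/def2-TZVP, gave the barrier at ωB97M-V/def2-TZVP to within 0.6 kcal/mol: on a next step of the class computed alike allow for that much. For this step the sum is 31.3 kcal/mol and the barrier at ωB97M-V/def2-TZVP 30.5 kcal/mol: 0.8 kcal/mol apart, outside the allowance; with nothing added the two barriers lie 2.0 kcal/mol apart; this step is one of the 112 steps counted.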